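Look at `[CH2:1]=[CH:12][CH2:3][O:6][c:2]1[cH:4][cH:10][cH:8][c:9](COC)[cH:11]1` as drawn. The ring carbon C2 carries the oxygen O6, O6 carries the allyl chain C3, C12, C1, and the methoxymethyl group stands on C9. Which ring carbons can the far end of that chain reach? C2 has two ring neighbours, C4 and C11. Each bears a hydrogen, and the drawing separates them at once: C4 is joined to C10, while C11 lies between C2 and C9, right beside the carbon with the methoxymethyl group.

What do all the paths share? O6-C3 breaks, C2-O6 rises to a double bond, C3-C12 rises to a double bond, and C12-C1 drops to a single bond. The chain turns over on the way: C1 ends up bonded to the ring, and C3 becomes the new methylene end. On the product side, the ring carbon that took the chain bears both its hydrogen and the allyl group, and C2 is a carbonyl carbon.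

So where is the fork? Paths 1 and 2 form the new bond C4-C1, and with labels path 1 is `COC[c:9]1c[c:2]([O:6][CH2:3][CH:12]=[CH2:1])[cH:4][cH:10][cH:8]1>>COC[C:9]1=C[C:2](=[O:6])[C@@H:4]([CH2:1][CH:12]=[CH2:3])[CH:10]=[CH:8]1`. Paths 3 and 4 form the new bond C11-C1, and path 3 is `COC[c:9]1[cH:8]c[cH:4][c:2]([O:6][CH2:3][CH:12]=[CH2:1])[cH:11]1>>COC[C:9]1=[CH:8]C=[CH:4][C:2](=[O:6])[C@H:11]1[CH2:1][CH:12]=[CH2:3]`. Each pair then splits by shape. In all four the transition state has a ring of six atoms, a chair on paths 1 and 3 and a boat on paths 2 and 4.

What would you guess from the structures alone? The forecaster reasoned that the methoxymethyl group would act mainly by standing in the way of a chain arriving at C11, and that C4 would be open. It expected the pair at C4 to lie below the pair at C11 for matching shapes. The forecaster thought that a boat would carry a penalty against a chair, and that this penalty would outweigh the cost of the position at C11. The expected row of barriers would then run: chair at C4, chair at C11, boat at C4, boat at C11.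

Now the energies. Unless something else is named, an energy here is an electronic energy at ωB97M-V/def2-TZVP on geometries from B3LYP-D3(BJ)/def2-SVP in the gas phase, and a barrier is counted from the reactant at its lowest located minimum. The blind forecast that the barriers would rise in the order path 1, path 3, path 2 and path 4 holds as far as the calculation tells them apart: in rising order of the barrier in electronic energy above the reactant at its lowest located minimum at ωB97M-V/def2-TZVP//B3LYP-D3(BJ)/def2-SVP in the gas phase: path 3, 39.2 kcal/mol, and path 1, 40.0 kcal/mol, about the same; path 4, 43.9 kcal/mol, and path 2, 44.8 kcal/mol, about the same.

Take the two chairs. The barrier in electronic energy above the reactant at its lowest located minimum at ωB97M-V/def2-TZVP//B3LYP-D3(BJ)/def2-SVP in the gas phase of path 1 and that of path 3 lie 0.8 kcal/mol apart, which counts as about the same, and path 3 and path 1 lie too close to name a winner. Now the pair at C11. The barrier in electronic energy above the reactant at its lowest located minimum at ωB97M-V/def2-TZVP//B3LYP-D3(BJ)/def2-SVP in the gas phase of path 3 lies 4.7 kcal/mol below that of path 4. Then the chair at C11 beside the boat at C4: the barrier in electronic energy above the reactant at its lowest located minimum at ωB97M-V/def2-TZVP//B3LYP-D3(BJ)/def2-SVP in the gas phase of path 2 lies 5.6 kcal/mol above that of path 3.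

And the two sides of each reaction? In rising order of the reaction energy in electronic energy between the separate, relaxed molecules of the two sides at ωB97M-V/def2-TZVP//B3LYP-D3(BJ)/def2-SVP in the gas phase: path 4, 7.5 kcal/mol, and path 3, 7.6 kcal/mol, and path 1, 8.1 kcal/mol, and path 2, 8.1 kcal/mol, about the same.

How far have the bonds gone at each saddle point? Bond orders are Wiberg bond orders in the IAO basis and charges are IAO charges, at B3LYP-D3(BJ)/def2-SVP. Start with the chair at C4: C4-C1 has covered 39% of the way to its product bond order at the transition state of path 1, and O6-C3 has covered 69% of the way to its product bond order. Now the boat at C4: C4-C1 has covered 36% of the way to its product bond order at the transition state of path 2, and O6-C3 has covered 73% of the way to its product bond order. Turn to the chair at C11: C11-C1 has covered 39% of the way to its product bond order at the transition state of path 3, and O6-C3 has covered 69% of the way to its product bond order. The boat at C11 remains: C11-C1 has covered 37% of the way to its product bond order at the transition state of path 4, and O6-C3 has covered 72% of the way to its product bond order.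

Which of the two bonds has come further? At the transition state of path 1, O6-C3 is further along than C4-C1, and at the transition state of path 2, O6-C3 is further along than C4-C1. Over at C11, at the transition state of path 3, O6-C3 is further along than C11-C1, and at the transition state of path 4, C11-C1 is less advanced than O6-C3. As for the position along the path, the transition state is central in all four paths.

What about the charges on the two atoms of the breaking bond? The chair at C4 has O6 with a charge of -0.45 e at the transition state of path 1 beside C3 with a charge of -0.15 e. The boat at C11 has O6 with a charge of -0.45 e at the transition state of path 4 beside C3 with a charge of -0.16 e.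

One more set of barriers remains. The chair at C4 comes to a barrier of 34.3 kcal/mol in electronic energy above the reactant at its lowest located minimum at B3LYP-D3(BJ)/def2-SVP in the gas phase on path 1. The boat at C4 comes to a barrier of 37.9 kcal/mol in electronic energy above the reactant at its lowest located minimum at B3LYP-D3(BJ)/def2-SVP in the gas phase on path 2. The chair at C11 comes to a barrier of 32.7 kcal/mol in electronic energy above the reactant at its lowest located minimum at B3LYP-D3(BJ)/def2-SVP in the gas phase on path 3. The boat at C11 comes to a barrier of 37.0 kcal/mol in electronic energy above the reactant at its lowest located minimum at B3LYP-D3(BJ)/def2-SVP in the gas phase on path 4.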